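`COC(=O)[CH:2]=[N+:3]=[N-:6].CC(C)[C:1]#[CH:5]>>COC(=O)[C@@H:2]1[N:3]=[N:6][CH:5]=[C:1]1C(C)C`

`CC(=O)[CH:2]=[N+:3]=[N-:6].CC(C)[C:1]#[CH:5]>>CC(=O)[C@@H:2]1[N:3]=[N:6][CH:5]=[C:1]1C(C)C`

One class holds both reactions shown: taken from left to right as drawn, either one is a 1,3-dipolar cycloaddition of a diazo compound to an alkyne.

The single change between the two reactions is the group on C2: a methoxycarbonyl group in the methoxycarbonyl member, an acetyl group in the acetyl member. Each left-hand side holds two molecules. One is a diazo compound, in which C2 bears that group and one hydrogen and is doubly bonded to N3, with a formal positive charge on N3 and a formal negative charge on N6. The other, the same alkyne in both members, has a triple bond C1-C5 with an isopropyl group on C1 and a hydrogen on C5. Each right-hand side holds one molecule with a five-membered ring, running C2, N3, N6, C5, C1, and the formal charges are gone. Two bonds stand there that the left-hand side lacks: C2-C1 forms, and N6-C5 forms. No link between atoms is broken; C2-N3 drops to a single bond and C1-C5 drops to a double bond. On each side the changed group is bonded through its carbonyl carbon directly to C2, itself an atom whose bonds change: the diazo carbon on the left and, on the right, the ring carbon between N3 and C1.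

Right-hand side less left-hand side, taken between the separate, relaxed molecules of the two sides: that is either member's reaction energy; the four reaction energies are computed at B3LYP-D3(BJ)/def2-SVP for the gas phase; reaction energies are ranked with their signs, the more negative being the lower, and not ranked at 1.0 kcal/mol or less apart; structures are not part of the comparison: reactants and products are those of B3LYP-D3(BJ)/def2-SVP, and so are the harmonic frequencies; each free energy is that of ideal gases at 1 atm and 298.15 K; a product that is one molecule has less free motion than the two reactants had, and only the free energy counts that loss of entropy.

For the reaction energy in electronic energy the calculation returns -46.4 kcal/mol for the methoxycarbonyl member and -48.1 kcal/mol for the acetyl member; the difference comes to 1.7 kcal/mol, and the lower value belongs to the acetyl member.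

In free energy the methoxycarbonyl member shows a reaction energy of -28.5 kcal/mol, the acetyl member one of -30.5 kcal/mol; the difference comes to 2.0 kcal/mol, and the lower value belongs to the acetyl member.

On paper, the acetyl member's reaction forwards and the methoxycarbonyl member's backwards add up to an exchange, whose energy is the acetyl member's reaction energy less the methoxycarbonyl member's.

From electronic energy to free energy, +17.9 kcal/mol is the shift of the methoxycarbonyl member's reaction energy and +17.6 kcal/mol that of the acetyl member's: the difference goes from -1.7 kcal/mol to -2.0 kcal/mol, a change of 0.3 kcal/mol.

For 329 pairs from 315 reactions of the class, by size, reaction energies shift by 17.5 kcal/mol in the median and differences change by 0.5 kcal/mol; eight in ten differences change by no more than 1.3 kcal/mol; ranking is possible in electronic energy for 261 pairs: in free energy the ranking comes out the same in 231, opposite in none, too close to call in 30; this pair is part of that count.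

Looking ahead to the next pair of this class, no correction is applied: the difference in electronic energy is taken over in free energy, and eight times out of ten that misses by 1.3 kcal/mol or less; in 231 of the 261 ranked pairs the lower member stays the same; the 0.5 kcal/mol of a difference compares with 17.5 kcal/mol for a reaction energy on its own: at least double; agreement between the two settings is counted; the accuracy of the harmonic treatment is a separate matter.

For this pair the rule is off by 0.3 kcal/mol, a miss within the 1.3 kcal/mol that covers eight pairs in ten; the ranking is the same both times: the acetyl member lies lower in electronic energy and in free energy.

How often such an estimate holds was counted on some computed cases of the class; for further cases it may hold less often.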